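I start with the two molecules as drawn. One is `c1ccc([CH:4]=[N+:5]=[N-:7])cc1`. C4 carries a phenyl ring and one hydrogen. It is double-bonded to N5, which has the formal positive charge. N5 is double-bonded to the terminal N7, which has the formal negative charge. The other molecule is `CS[CH:8]=[CH2:9]`. C8 carries the methylthio group. C9 is the plain methylene end.

Now the product, `CS[C@H:8]1[N:7]=[N:5][C@H:4](c2ccccc2)[CH2:9]1`. I trace the ring: C8, N7, N5, C4, C9, back to C8. Five atoms as drawn. So two bonds form. C4-C9 is a new bond. N7-C8 is a new bond. The phenyl-bearing carbon goes to the methylene end, and the terminal nitrogen goes to the sulfur-bearing carbon. C4-N5 drops to a single bond. C9-C8 drops to a single bond. No bond breaks. At the saddle point the reacting atoms form a ring of five atoms.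

That settles the connectivity. How high is the barrier? And how does the number depend on the level named beside it? I fix the convention before quoting anything: unless something else is named, an energy here is an electronic energy at B3LYP-D3(BJ)/def2-SVP in the gas phase, and a barrier is counted from the separated molecules. The saddle point and the minima on both sides were optimised there, and every other level is a single point on those structures.

At the geometry's own level the climb comes out as an 11.7 kcal/mol barrier in electronic energy above the separated molecules at B3LYP-D3(BJ)/def2-SVP in the gas phase. The other side of the step lies at a reaction energy of -29.4 kcal/mol in electronic energy between the separate, relaxed molecules of the two sides at B3LYP-D3(BJ)/def2-SVP in the gas phase.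

I take the sibling without the correction term next. The result is a 19.4 kcal/mol barrier in electronic energy above the separated molecules at B3LYP/def2-SVP//B3LYP-D3(BJ)/def2-SVP in the gas phase. As a shift, going from B3LYP-D3(BJ)/def2-SVP to B3LYP/def2-SVP//B3LYP-D3(BJ)/def2-SVP, in electronic energy in the gas phase, raises the barrier, counted from the separated molecules, by 7.7 kcal/mol.

Next, same name, other basis set. Here I get a 13.9 kcal/mol barrier in electronic energy above the separated molecules at B3LYP-D3(BJ)/def2-TZVP//B3LYP-D3(BJ)/def2-SVP in the gas phase. Against the starting level, going from B3LYP-D3(BJ)/def2-SVP to B3LYP-D3(BJ)/def2-TZVP//B3LYP-D3(BJ)/def2-SVP, in electronic energy in the gas phase, raises the barrier, counted from the separated molecules, by 2.2 kcal/mol.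

I keep that basis set and go on through the remaining names. With the next one, going from B3LYP-D3(BJ)/def2-SVP to PBE0-D3(BJ)/def2-TZVP//B3LYP-D3(BJ)/def2-SVP, in electronic energy in the gas phase, moves the barrier, counted from the separated molecules, by 0.9 kcal/mol, which counts as about the same. Then comes a 17.2 kcal/mol barrier in electronic energy above the separated molecules at M06-2X/def2-TZVP//B3LYP-D3(BJ)/def2-SVP in the gas phase. In terms of the shift, going from B3LYP-D3(BJ)/def2-SVP to M06-2X/def2-TZVP//B3LYP-D3(BJ)/def2-SVP, in electronic energy in the gas phase, raises the barrier, counted from the separated molecules, by 5.5 kcal/mol. One level is left, and going from B3LYP-D3(BJ)/def2-SVP to ωB97M-V/def2-TZVP//B3LYP-D3(BJ)/def2-SVP, in electronic energy in the gas phase, raises the barrier, counted from the separated molecules, by 3.5 kcal/mol. Outside that comparison, for steps of this kind the more reliable ωB97M-V/def2-TZVP puts the reaction energy about 6 kcal/mol lower than B3LYP-D3(BJ)/def2-SVP does, which would make it about -35 kcal/mol for this step.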